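The forecaster could see the structures, the list of bonds that change, the level and the medium. It could see no number from the calculation. I start where it started, with the reaction as drawn: `N#Cc1ccc(-[n:3]2[n:5][n:1][c:6](C(F)(F)F)[n:4]2)cc1>>N#Cc1ccc([N-:3][N+:4]#[C:6]C(F)(F)F)cc1.[N:5]#[N:1]`.

I read the ring first. It has five atoms: N3, N5, N1, C6 and N4. The aryl group with its cyano group stands on N3. The trifluoromethyl group stands on C6. Two ring bonds break, C6-N1 and N3-N5. N5 and N1 leave as dinitrogen. The chain of N3, N4 and C6 stays behind. In that chain N4 and C6 are drawn with a triple bond, and N3 carries the negative formal charge.

As drawn, from left to right, this step is a loss of dinitrogen from a 2,5-disubstituted tetrazole to a nitrile imine.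

Now the forecaster's reasoning, one step at a time. The forecaster reasoned that the ring would give up its stabilisation before the triple bond of dinitrogen had developed. It expected the cyano-substituted aryl group on N3 to lower the barrier somewhat. It expected the trifluoromethyl group on C6 to push the barrier up slightly. The forecaster assumed that tetrazoles would need strong heating to lose dinitrogen. It concluded with one figure for the barrier from all of this.

Then the two bonds. The forecaster reasoned, mistakenly, that C6-N1 was weaker than N3-N5, when the nitrogen-nitrogen bond is the weaker of the two. It expected C6-N1 to stretch further and N3-N5 to trail it. It guessed a length for each on that ground.

Then the position of the saddle point. The forecaster judged that the reaction would be roughly balanced in energy. It concluded that the transition state should sit midway between the two ends of the path.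

I turn to the calculation. I need the energy convention in place. What follows is electronic energy at ωB97M-V/def2-TZVP on geometries from B3LYP-D3(BJ)/def2-SVP in the gas phase wherever nothing else is named, with each barrier counted from the minimum at the reactant end of the path.

How high is the climb? It comes out as a barrier of 46.9 kcal/mol in electronic energy above the minimum at the reactant end of the path at ωB97M-V/def2-TZVP//B3LYP-D3(BJ)/def2-SVP in the gas phase. The blind forecast of 39.0 kcal/mol for the barrier in electronic energy above the minimum at the reactant end of the path at ωB97M-V/def2-TZVP//B3LYP-D3(BJ)/def2-SVP in the gas phase was 7.9 kcal/mol too low.

I go to the geometry now, and I take the carbon-nitrogen bond. The optimised structure has C6-N1 at 1.35 Å at the reactant end of the path and C6-N1 at 1.77 Å at the transition state. The forecast of 2.05 Å for C6-N1 was 0.28 Å too long.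

On to the nitrogen-nitrogen bond. Here the computed path has N3-N5 at 1.34 Å at the reactant end of the path and N3-N5 at 2.34 Å at the transition state. The forecast of 1.90 Å for N3-N5 was 0.44 Å too short.

What moves at the saddle point? I find a single imaginary frequency of 426i cm-1. Of the stretching of the two breaking bonds in the imaginary mode, C6-N1 makes up 93%.

I turn to the electrons. The charges are IAO charges and the bond orders are of Wiberg's kind, in the IAO basis, at B3LYP-D3(BJ)/def2-SVP. The breaking bonds appear as C6-N1 with a bond order of 0.52 at the transition state and N3-N5 with a bond order of 0.23. The other two bonds on my list appear as C6-N4 with a bond order of 1.83 and N5-N1 with a bond order of 2.60.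

I check the two atoms that leave as dinitrogen. The calculation has N5 with a charge of -0.09 e at the reactant end of the path and N5 with a charge of 0.00 e at the transition state. For the other atom I read N1 with a charge of -0.17 e at the reactant end of the path and N1 with a charge of 0.00 e at the transition state.

Now the shape of the path. The path runs in two stages through a single transition state, with no minimum between them. As for the sequence, along the path N3-N5 changes before C6-N1. For the pair of breaking bonds I note a synchronicity of 0.85 at the transition state.

How far has each bond come? C6-N1 stands at 61% of its change in bond order at the transition state. N3-N5 stands at 82% of its change in bond order. On average the two breaking bonds stand at 72% of their change in bond order. The blind forecast that the transition state would be central does not hold: the transition state is late.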